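The reactant `[H]/[N:2]=[C:3]([CH:9]=C)/[C:6](N)=[N:8]/N` carries a vinyl group on the imine carbon C3, attached through C9. C3 is double-bonded to N2, which bears a hydrogen, and single-bonded to C6. C6 holds an amino group and is double-bonded to N8, and N8 has an amino group of its own. In the product `C=[CH:9][N:8](N)[C:6](N)=[C:3]=[NH:2]` the vinyl group stands on N8. C3-C9 breaks and C9-N8 forms. In the drawn structures C6-N8 drops to a single bond and C6-C3 rises to a double bond, so that C3 ends up with a double bond on either side. C3 and N8 are both joined to C6, so C9, C3, C6 and N8 make up the four-membered ring of the transition state, while N2 lies outside it.

From the structures alone, the forecaster reasoned that a carbon group shifting across this short bridge has no second partner and no proton transfer to help it. It reasoned that such a shift is electronically unfavourable, and it expected a barrier above that of ordinary pericyclic reactions. The forecaster judged the cumulated product to be worse in energy than the conjugated reactant, and it therefore expected a late transition state. The forecaster thought that C3-C9 would have to stretch while C9 swings toward N8, so that breaking should come before forming. It expected all of this to be one continuous motion over a single saddle, which should leave no room for a plateau on the way.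

Two conventions are needed for following the path. For the bonding, bond orders are Wiberg bond orders in the IAO basis and charges are IAO charges. For the energies, barriers are counted from the minimum at the reactant end of the path; unless something else is named they are given in electronic energy, in the gas phase, at B3LYP-D3(BJ)/def2-SVP.

The place to begin looking is the middle of the stretch, where C9 stands between its old partner and its new one: at 51% of the stretch of the path in which the bonds change the electronic energy at B3LYP-D3(BJ)/def2-SVP in the gas phase is 67.8 kcal/mol above the minimum at the reactant end of the path, with C9-N8 at 1.60 Å (bond order 0.71), C3-C9 at 1.69 Å (0.77). Where does the saddle point lie from there? In the calculation, the transition state comes at 59% of the stretch of the path in which the bonds change. The climb to it comes out as a 70.3 kcal/mol barrier in electronic energy above the minimum at the reactant end of the path at B3LYP-D3(BJ)/def2-SVP in the gas phase. A single-point energy on the same geometries yields a 74.0 kcal/mol barrier in electronic energy above the minimum at the reactant end of the path at ωB97M-V/def2-TZVP//B3LYP-D3(BJ)/def2-SVP in the gas phase. On the height, the blind forecast of 55.0 kcal/mol for the barrier in electronic energy above the minimum at the reactant end of the path at B3LYP-D3(BJ)/def2-SVP in the gas phase lies 15.3 kcal/mol under the calculated value. The blind forecast that the transition state would be late holds: judged by how far the bond changes have come, the transition state is late.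

Beyond the saddle point the thing to watch is what remains between C9 and C3, and what the contact of C9 with N8 has become. The computed path shows that at 75% of the stretch of the path in which the bonds change the electronic energy at B3LYP-D3(BJ)/def2-SVP in the gas phase is 60.1 kcal/mol above the minimum at the reactant end of the path, with C9-N8 at 1.44 Å (bond order 0.99), C3-C9 at 2.31 Å (0.12).

What of the sequence of the two bonds? Each has a midpoint of its own on the path: C9-N8 reaches half of its change at 46% of the stretch of the path in which the bonds change, and C3-C9 reaches half of its change at 59% of that stretch. As to the sequence itself, the blind forecast that C3-C9 would change before C9-N8 along the path has the numbers leaning against it: they put C9-N8 ahead, though not by enough on every measure for a firm call. There remains the form of the path as a whole. The forecast that the path would run in one stage holds: the path runs in one stage.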